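`N#CC[S@:7]([S:5][CH3:1])=[O:8]>>[CH2:1]=[S:5].N#CC[S:7][OH:8]`

`Fc1c(F)c(F)c([S@:7]([S:5][CH3:1])=[O:8])c(F)c1F>>[CH2:1]=[S:5].Fc1c(F)c(F)c([S:7][OH:8])c(F)c1F`

Each of the two reactions drawn here, read from left to right, is a syn elimination of a thiosulfinate over five centres, giving a thiocarbonyl compound and a sulfenic acid.

One group on one atom is all that separates the two structures: S7 carries a cyanomethyl group in the cyanomethyl member and a pentafluorophenyl group in the pentafluorophenyl member. In the cyanomethyl member, a methylene carbon joins S7 to a cyano group. In the pentafluorophenyl member, a six-membered benzene ring is joined to S7 through one ring carbon, and each of the other five ring carbons carries a fluorine. The rest of the molecule is the same in both members. A methyl group, C1, stands on S5, and H1 is one of its hydrogens. S5 is bonded to S7, and S7 carries the oxygen O8 by a double bond. In both reactions H1 leaves C1 and goes over to O8: H1-C1 breaks and H1-O8 forms. S5-S7 breaks in the same step. C1-S5 rises to a double bond, and S7-O8 drops to a single bond. At the transition state, H1, C1, S5, S7 and O8 form a ring of five atoms. The varied group stands directly on S7, one of these reacting atoms, and its own bond to S7 stays intact in both reactions. The products are thioformaldehyde, made of C1 and S5 and the same for both members, and a sulfenic acid in which S7 keeps the varied group and carries O8, now bearing the former H1.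

Each structure is the one optimised at B3LYP-D3(BJ)/def2-SVP, whatever the level of its energy; all barriers here are electronic energies in the gas phase; either member's barrier starts from the reactant at its lowest located minimum; no lower barrier is named where the two lie within 1.0 kcal/mol.

The cyanomethyl member comes to a barrier of 18.9 kcal/mol at B3LYP-D3(BJ)/def2-SVP, the pentafluorophenyl member to one of 16.0 kcal/mol, a gap of 2.9 kcal/mol with the pentafluorophenyl member as the lower.

For the cyanomethyl member the barrier at B3LYP-D3(BJ)/def2-TZVP is 26.8 kcal/mol, for the pentafluorophenyl member it is 23.8 kcal/mol, a gap of 3.0 kcal/mol with the pentafluorophenyl member as the lower.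

Between B3LYP-D3(BJ)/def2-SVP and B3LYP-D3(BJ)/def2-TZVP the two barriers move by +7.9 kcal/mol (the cyanomethyl member) and +7.8 kcal/mol (the pentafluorophenyl member); taken as the pentafluorophenyl member's barrier less the cyanomethyl member's, the gap is -2.9 kcal/mol at B3LYP-D3(BJ)/def2-SVP and -3.0 kcal/mol at B3LYP-D3(BJ)/def2-TZVP, a move of 0.1 kcal/mol.

Across 87 counted pairs of 71 reactions in this class, a barrier's move has a median size of 7.9 kcal/mol, a gap's move one of 0.3 kcal/mol, and eight of ten gaps move by no more than 0.8 kcal/mol; 39 of the pairs have a gap that is called at B3LYP-D3(BJ)/def2-SVP: at B3LYP-D3(BJ)/def2-TZVP the order is kept in 34 of these, turned round in 1 and too close to call in 4; this pair is one of those counted.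

With a further pair of the class in view, the gap at B3LYP-D3(BJ)/def2-TZVP is usually found within 0.8 kcal/mol of the gap at B3LYP-D3(BJ)/def2-SVP; the barriers themselves move at least twice as far: 7.9 kcal/mol in the median against 0.3 kcal/mol; the 0.8 kcal/mol comes from the spread of the gaps' moves and says nothing of the error of either level.

This pair's gap moves by 0.1 kcal/mol, within the allowance of 0.8 kcal/mol; and the order stands: the lower barrier is the pentafluorophenyl member's at B3LYP-D3(BJ)/def2-SVP and at B3LYP-D3(BJ)/def2-TZVP.

How often such an estimate holds was counted on some computed cases of the class; for further cases it may hold less often.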